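We write the step on the board and read it from left to right: `c1ccc([C@@H]2C(C(c3occc3)=O)=C(C)NC(N2[C:6](=[O:1])[O:8][C:7](C)([CH3:2])C)=S)cc1O>>c1c([C@@H]2C(C(c3ccco3)=O)=C(C)NC(=S)N2[C:6](=[O:8])[OH:1])cccc1O.C[C:7](C)=[CH2:2]`.

The forecaster thought at once of one cyclic elimination in which O1 would reach back for H2 on C2 and O8-C7 would break. As drawn, the step is a loss of isobutene from a tert-butyl carbamate.

Let us read the drawing slowly. In the reactant C6 carries O1 as its carbonyl oxygen and O8 as its single-bonded oxygen. O8 is bonded to C7, the central carbon of the tert-butyl group, and C2 is one of the methyl carbons on C7, with H2 among its hydrogens. C6 sits on a ring nitrogen, and that nitrogen is also bonded to the thiocarbonyl carbon. On the product side O1 carries the former H2, and C7 and C2 belong to isobutene. So O1-H2 forms, while O8-C7 and C2-H2 break. C6-O1 falls to a single bond, C6-O8 rises to a double bond and C7-C2 rises to a double bond.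

What did the forecaster make of the geometry? The forecaster reasoned that tertiary C7 would stabilise developing positive charge well. O8-C7 should therefore stretch ahead of the proton transfer and give something like a tert-butyl cation held against a carboxylate-like unit. The forecaster reasoned that H2 would sit roughly between C2 and O1 because O1 would be a fairly basic acceptor once charge had built up on it.

And the barrier? The forecaster argued that the lone pair of the ring nitrogen would be shared with the thiocarbonyl group. The forecaster reasoned that this would make the departing oxygen group a better leaving group and would lower the barrier slightly. The forecaster also thought that O1 would be a little less basic. The forecaster judged the net effect to be a small reduction. The forecaster assumed that such eliminations would need high temperatures in the gas phase. The forecaster reasoned that lost zero-point energy in the breaking carbon-hydrogen bond would trim the enthalpic barrier. The forecaster thought that the loosening of the breaking bond would offset the frozen rotors in the entropy of activation. The forecaster concluded with one free energy barrier and one distance each for O1-H2 and O8-C7.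

Now we turn to the calculation. OrbMol v2 (a neural network potential) produced both energies and geometries. The potential approximates ωB97M-V with def2-TZVPD. A small network taught on like steps at the potential's target DFT level adjusted the electronic energies and left the geometries unchanged. Numbers mean gas-phase free energy (Grimme's treatment of low modes, at 298 K and 1 atm), counted from the minimum on the reactant side.

For the step as a whole we write down an energy of reaction of 10.8 kcal/mol between the path's two minima, with the products still together as one complex. How high is the climb? The calculation gives a barrier of 35.2 kcal/mol, and the blind guess of 34.0 kcal/mol for the barrier was 1.2 kcal/mol too low. The barrier belongs to a single initial conformer.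

Now we draw the saddle point. The bond orders are Wiberg's, computed with GFN2-xTB.

We begin with the hydrogen. Its bond to carbon stands at C2-H2 at 1.09 Å at the path's start, and we set beside it C2-H2 at 1.25 Å at the saddle. We add a bond order of 0.54 for C2-H2. On the oxygen side the product has O1-H2 measuring 0.98 Å in the path's last minimum. The saddle point has O1-H2 measuring 1.42 Å in the transition structure, and the guess of 1.30 Å for O1-H2 proved 0.12 Å too short. Beside that length we note a bond order of 0.27 for O1-H2.

Around C6 the board gets a bond order of 1.36 for C6-O1 and a bond order of 1.54 for C6-O8. For the carbons of isobutene we write a bond order of 1.38 for C7-C2.

One bond remains on our list. The reactant has an O8-C7 distance of 1.47 Å at the start of the path. At the saddle point we find a bond order of 0.14 for O8-C7 in the transition state. The computed structure has O8-C7 of length 2.27 Å in the transition structure, and the guess of 2.40 Å for O8-C7 ended up 0.13 Å too long. Thermal terms were taken from the potential without the correction.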